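`O=[C:2]=[C:4](Cl)Cl.C[Si](C)(C)[C:6]#[C:9]C(F)(F)F`

Let us begin with what stays the same in both reactions: the ketene `O=C=C(Cl)Cl`, and an alkyne that carries a trifluoromethyl group on C9. You can see the trimethylsilyl member as drawn here: `O=[C:2]=[C:4](Cl)Cl.C[Si](C)(C)[C:6]#[C:9]C(F)(F)F>>C[Si](C)(C)[C:6]1=[C:9](C(F)(F)F)[C:2](=O)[C:4]1(Cl)Cl`. Now set the 1,3-dioxolan-2-yl member beside it: `O=[C:2]=[C:4](Cl)Cl.FC(F)(F)[C:9]#[C:6]C1OCCO1>>O=[C:2]1[C:4](Cl)(Cl)[C:6](C2OCCO2)=[C:9]1C(F)(F)F`.

Read the labels with me. C4 is the ketene carbon that holds the two chlorines, C2 is its carbonyl carbon, and C6 and C9 are the two alkyne carbons. Two bonds form, C4-C6 and C2-C9. Each product holds a four-membered ring.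

What has been changed? One group, the one on C6: trimethylsilyl in one reaction, 1,3-dioxolan-2-yl in the other. Where does it sit relative to the reacting atoms? Directly on an atom that gains a bond. You should now have some questions ready. What does this swap do to the barrier? What happens at the bond that C6 itself makes? And what about C2-C9, which starts at the neighbouring alkyne carbon?

For the energies, the level is ωB97M-V/def2-TZVP//B3LYP-D3(BJ)/def2-SVP in the gas phase, the energies are given in electronic energy and a barrier is counted from the complex of the two partners, unless something else is named. Take the barrier, then. In the calculation, from the 1,3-dioxolan-2-yl member to the trimethylsilyl member the barrier in electronic energy above the complex of the two partners at ωB97M-V/def2-TZVP//B3LYP-D3(BJ)/def2-SVP in the gas phase goes down by 1.7 kcal/mol, from 22.4 kcal/mol to 20.7 kcal/mol.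

Now go to the two transition states and take them bond by bond. The group stands on C6. The bond to ask about next is C4-C6. How long is it in each member? In the optimised structures, C4-C6 at the transition state of the trimethylsilyl member, 2.85 Å, is shorter than that bond at the transition state of the 1,3-dioxolan-2-yl member, 2.92 Å.

Then you turn to the other forming bond, and to how much bonding has changed. For this part, bond orders are Wiberg bond orders in the IAO basis, at B3LYP-D3(BJ)/def2-SVP. What do you find when you lay the two members side by side? Here the calculation has it that the two members are about the same in the C2-C9 distance, the mean share of their change in bond order that the two forming bonds have made and the synchronicity, all at the transition state.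

Within each member, which of the two new bonds has come further? For one member, C2-C9 is further along than C4-C6 at the transition state of the 1,3-dioxolan-2-yl member. For the other, C2-C9 is further along than C4-C6 at the transition state of the trimethylsilyl member. And where on the path do these saddle points stand? In the calculation, the transition state is early in both members.

Where does the step end? By the computed energies, the reaction energy in electronic energy between the minima at the two ends of the path at ωB97M-V/def2-TZVP//B3LYP-D3(BJ)/def2-SVP in the gas phase for the trimethylsilyl member, -46.5 kcal/mol, is higher than that for the 1,3-dioxolan-2-yl member, -53.2 kcal/mol.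

Now return to the bond at the changed carbon. Does the C4-C6 distance go along with the barrier in this pair?

In this pair the lower barrier in electronic energy above the complex of the two partners at ωB97M-V/def2-TZVP//B3LYP-D3(BJ)/def2-SVP in the gas phase goes with the shorter C4-C6 distance at the transition state.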